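Which bonds does the step `C[C:7]#[N+:8][S-:6].C/[N:5]=[CH:3]/CC(F)(F)F>>C[C:7]1=[N:8][S:6][C@@H:3](CC(F)(F)F)[N:5]1C` make and change, and how does this step stand within its class? In the nitrile sulfide `C[C:7]#[N+:8][S-:6]`, a methyl group sits on C7, and C7 is triply bonded to N8, which bears the formal positive charge and is joined to S6, which bears the formal negative charge. In the imine `C/[N:5]=[CH:3]/CC(F)(F)F`, a methyl group sits on N5, and C3, double-bonded to N5, carries one hydrogen and a methylene group that bears a trifluoromethyl group. As drawn, from left to right, this step is a 1,3-dipolar cycloaddition of a nitrile sulfide to an imine. The product `C[C:7]1=[N:8][S:6][C@@H:3](CC(F)(F)F)[N:5]1C` is one neutral molecule with a five-membered ring of two carbons, two nitrogens and one sulfur. Two bonds form, C7-N5 and S6-C3, and none breaks. C7-N8, triple on the left, is a double bond on the right, and N5-C3 drops to a single bond. The formal charges on N8 and S6 are gone. N5 now has three single bonds, to C3, C7 and its methyl group. C3 now has four different partners, namely S6, N5, its hydrogen and the fluorinated chain, and the drawing gives it as a stereocentre of one configuration. Each reaction energy is taken between the separate, relaxed molecules of the two sides; electronic energies in the gas phase are used throughout; only the level of the energy changes: the geometries are those of B3LYP-D3(BJ)/def2-SVP. At M06-2X/def2-TZVP this step's reaction energy is -41.2 kcal/mol; at ωB97M-V/def2-TZVP it is -45.9 kcal/mol: the reaction energy shifts by -4.7 kcal/mol. Among the 69 steps counted for this class, the same change of level shifts the reaction energy by -4.5 kcal/mol in the median, by -5.3 kcal/mol to -3.7 kcal/mol in eight of ten; this step is among those counted and lies inside that span. For a further step in this class, the class's rule gives its reaction energy at ωB97M-V/def2-TZVP as the one at M06-2X/def2-TZVP less 4.5 kcal/mol, give or take 0.8 kcal/mol (how far the span above reaches from its median); that margin is on the change of level alone. For this step the rule yields -41.2 kcal/mol less 4.5 kcal/mol, that is -45.7 kcal/mol, against -45.9 kcal/mol at ωB97M-V/def2-TZVP; the difference, 0.2 kcal/mol, is inside the margin.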